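The question: what barrier does each orientation show when the azide `CC(C)[N:5]=[N+:1]=[N-:9]` adds across the double bond of `C[C:3]1=[CH:2]C1`?

In the azide, the isopropyl group sits on N5, N1 is the central nitrogen, and N9 is the bare terminal nitrogen. In the ring, the double bond joins C3, which carries the methyl group, to C2, which carries a hydrogen. Both of these carbons are also bonded to the ring methylene carbon.

Either end of the azide can meet either end of the double bond, and this gives two paths from the same molecules. The path named methyl-bearing carbon at terminal nitrogen, `CC(C)[N:5]=[N+:1]=[N-:9].C[C:3]1=[CH:2]C1>>CC(C)[N:5]1[N:1]=[N:9][C@@:3]2(C)C[C@@H:2]12`, forms N5-C2 and N9-C3. Its product is `CC(C)N1N=N[C@@]2(C)C[C@@H]12`. The path named methyl-bearing carbon at substituted nitrogen, `CC(C)[N:5]=[N+:1]=[N-:9].C[C:3]1=[CH:2]C1>>CC(C)[N:5]1[N:1]=[N:9][C@@H:2]2C[C@:3]12C`, forms N5-C3 and N9-C2. Its product is `CC(C)[N:5]1[N:1]=[N:9][C@@H:2]2C[C@@:3]21C`. In both products the three-membered ring survives, fused to a five-membered ring that holds the three nitrogens. In both, C2-C3 drops to a single bond and N5-N1 drops to a single bond. At the transition state of each path the reacting atoms form a ring of five atoms.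

The forecaster reasoned that the occupied orbital of the double bond would pair with the empty orbital of the azide. It reasoned that the largest lobe of that empty orbital would lie on N9. The forecaster expected the larger lobe of the occupied orbital on C2 because the methyl group would push density away from C3. It reasoned that the best overlap would pair N9 with C2 and leave N5 to close onto C3. The forecaster also thought that partial positive charge would rest best on the methyl-bearing C3. The forecaster expected that the methyl-bearing carbon at substituted nitrogen path would have the lower barrier.

What follows is electronic energy at ωB97M-V/def2-TZVP on geometries from B3LYP-D3(BJ)/def2-SVP in the gas phase wherever nothing else is named, with each barrier counted from the separated molecules. The blind forecast that the methyl-bearing carbon at substituted nitrogen path would have the lower barrier does not hold: the barrier in electronic energy above the separated molecules at ωB97M-V/def2-TZVP//B3LYP-D3(BJ)/def2-SVP in the gas phase on the methyl-bearing carbon at substituted nitrogen path, 15.2 kcal/mol, and that on the methyl-bearing carbon at terminal nitrogen path, 15.5 kcal/mol, are about the same.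

The transition states come next; bond orders are Wiberg bond orders in the IAO basis and charges are IAO charges, at B3LYP-D3(BJ)/def2-SVP. How far have the new bonds come? In the one orientation, N5-C2 has made 26% of its change in bond order at the transition state of the methyl-bearing carbon at terminal nitrogen path, and N9-C3 has made 25% of its change in bond order. Read side by side, at the transition state of the methyl-bearing carbon at terminal nitrogen path, N5-C2 and N9-C3 are about equally far along. The rival orientation has its own pair of figures: N5-C3 has made 24% of its change in bond order at the transition state of the methyl-bearing carbon at substituted nitrogen path, and N9-C2 has made 26% of its change in bond order. For these two bonds, N9-C2 and N5-C3 are about equally far along at the transition state of the methyl-bearing carbon at substituted nitrogen path. On the position of the saddle point, the transition state is early in both paths.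

Set from the common zero, the barrier in electronic energy above the separated molecules at ωB97M-V/def2-TZVP//B3LYP-D3(BJ)/def2-SVP in the gas phase of the methyl-bearing carbon at terminal nitrogen path and that of the methyl-bearing carbon at substituted nitrogen path lie 0.3 kcal/mol apart, which counts as about the same. The methyl-bearing carbon at substituted nitrogen path and the methyl-bearing carbon at terminal nitrogen path lie too close to name a winner.

Now the charges. The two paths are about the same in the charge on N5 and the charge on N9, all at the transition state. The two carbons of the former double bond carry -0.15 e on C2 at the transition state of the methyl-bearing carbon at terminal nitrogen path and 0.01 e on C3. On the rival path they carry -0.18 e on C2 at the transition state of the methyl-bearing carbon at substituted nitrogen path and 0.04 e on C3.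

For the two products, the reaction energy in electronic energy between the separate, relaxed molecules of the two sides at ωB97M-V/def2-TZVP//B3LYP-D3(BJ)/def2-SVP in the gas phase on the methyl-bearing carbon at substituted nitrogen path, -54.1 kcal/mol, and that on the methyl-bearing carbon at terminal nitrogen path, -54.4 kcal/mol, are about the same. One more comparison concerns the barriers alone: the barrier in electronic energy above the separated molecules at B3LYP-D3(BJ)/def2-SVP in the gas phase on the methyl-bearing carbon at substituted nitrogen path, 9.5 kcal/mol, and that on the methyl-bearing carbon at terminal nitrogen path, 9.9 kcal/mol, are about the same.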